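I read the reacting atoms off the drawing. In `N#CC[C:8]#[N+:2][S-:9]`, C8 carries a cyanomethyl group and sits in a triple bond to N2. N2 holds the formal positive charge. S9 hangs on N2 and holds the formal negative charge. This partner has three reacting atoms in a row: C8, N2, S9. In `CS[CH:3]=[CH2:7]`, C3 carries a methylthio group through its sulfur. C7 is a bare methylene end, double-bonded to C3. This partner carries no formal charge. The cyano group at the end of the side chain on C8 is drawn alike on both sides, and so is the methyl on sulfur.

The step as drawn is `N#CC[C:8]#[N+:2][S-:9].CS[CH:3]=[CH2:7]>>CS[C@H:3]1[C:8](CC#N)=[N:2][S:9][CH2:7]1`. As drawn, from left to right, this step is a 1,3-dipolar cycloaddition of a nitrile sulfide to an alkene.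

I count what changes. Two bonds form: C8-C3 and S9-C7. C3-C7 drops to a single bond. C8-N2 is drawn triple on the left and double on the right. The formal charges on N2 and S9 are gone on the right. The product holds a five-membered ring. It runs C3, C8, N2, S9, C7 and closes back on C3. The methylthio group stays on C3, and the cyanomethyl group stays on C8. C3 is drawn as a stereocentre on the right. That settles the drawing.

Now I want numbers, and I fix their terms. Barriers are counted from the complex of the two partners; unless something else is named they are given in electronic energy, in the gas phase, at B3LYP-D3(BJ)/def2-SVP. The bond orders are of Wiberg's kind, in the IAO basis.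

The pairs to watch are C8 with C3 and S9 with C7. I take them at one point of the path. In the calculation, at 25% of the stretch of the path in which the bonds change the electronic energy at B3LYP-D3(BJ)/def2-SVP in the gas phase is 11.4 kcal/mol above the complex of the two partners, with C8-C3 at 2.42 Å (bond order 0.15), S9-C7 at 2.81 Å (0.17).

Where does the transition state lie? The transition state comes at 37% of the stretch of the path in which the bonds change. Judged by how far the bond changes have come, the transition state is early.

How high does it stand? The climb comes out as a barrier of 12.6 kcal/mol in electronic energy above the complex of the two partners at B3LYP-D3(BJ)/def2-SVP in the gas phase. Beside it stands a barrier of 15.4 kcal/mol in electronic energy above the complex of the two partners at ωB97M-V/def2-TZVP//B3LYP-D3(BJ)/def2-SVP in the gas phase. The path has a single stage.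

I commit to that and return to C8-C3 and S9-C7. On the computed path, at 96% of the stretch of the path in which the bonds change the electronic energy at B3LYP-D3(BJ)/def2-SVP in the gas phase is 25.5 kcal/mol below the complex of the two partners, with C8-C3 at 1.57 Å (bond order 0.95), S9-C7 at 2.17 Å (0.88). The point at 96% of that stretch is not the path's end: its energy stands 14.2 kcal/mol above the minimum at the product end of the path. The calculation gives a reaction energy of -39.7 kcal/mol in electronic energy between the minima at the two ends of the path at B3LYP-D3(BJ)/def2-SVP in the gas phase. B3LYP-D3(BJ)/def2-SVP puts this step's reaction energy too high: on the same geometries ωB97M-V/def2-TZVP gives -48.7 kcal/mol.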